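`FC(F)(F)/[C:3](=[CH:7]/[C:4](c1ccccc1)=[CH2:8])[CH3:2]`

The bond H2-C8 has to be made and the bond H2-C2 has to be broken in `FC(F)(F)/[C:3](=[CH:7]/[C:4](c1ccccc1)=[CH2:8])[CH3:2]>>FC(F)(F)[C:3](/[CH:7]=[C:4](/c1ccccc1)[CH3:8])=[CH2:2]`. The step drawn here, read from left to right, is a [1,5]-sigmatropic hydrogen shift. The reactant, `[CH2:8]=[C:4](/[CH:7]=[C:3](\[CH3:2])C(F)(F)F)c1ccccc1`, is an open-chain diene whose only ring is its phenyl group. Its reacting chain runs C2, C3, C7, C4, C8. C2 is a methyl carbon on C3, and H2 is one of its three hydrogens. C3 also carries a trifluoromethyl group and is double-bonded to C7, a carbon with a single hydrogen. C7 is joined by a single bond to C4. C4 carries the phenyl group and is double-bonded to C8, a terminal methylene carbon with two hydrogens. Across the double bond between C3 and C7, the trifluoromethyl group stands trans to C4, and C2 stands cis to C4. C2 and C8, the two ends of this five-carbon chain, are the atoms between which H2 passes. The four carbon-carbon bonds of the chain change with it. C2-C3 rises to a double bond, C3-C7 drops to a single bond, C7-C4 rises to a double bond, and C4-C8 drops to a single bond. The product, `[CH2:2]=[C:3](/[CH:7]=[C:4](\[CH3:8])c1ccccc1)C(F)(F)F`, has a new methylene end at C2 and a new methyl group at C8. C3 now bears that methylene and the trifluoromethyl group, while C4 bears the phenyl group and that methyl group. Across the new double bond between C7 and C4, C3 stands cis to C8. Gas phase, electronic energies, barriers from the reactant at its lowest located minimum; the geometries come from B3LYP-D3(BJ)/def2-SVP. This step's barrier reads 33.6 kcal/mol at B3LYP-D3(BJ)/def2-SVP and 35.0 kcal/mol at B3LYP-D3(BJ)/def2-TZVP, a move by +1.4 kcal/mol. The 502 steps of its class computed alike show +1.4 kcal/mol in the median for that change, eight of ten between +0.7 kcal/mol and +1.9 kcal/mol: this step lies inside that span. For a next step of this class computed alike: add the class's median to the barrier at B3LYP-D3(BJ)/def2-SVP and allow for 0.7 kcal/mol: so near the sum came to the barrier at B3LYP-D3(BJ)/def2-TZVP in eight of ten or more of these steps. On this step itself 33.6 kcal/mol with the median added gives 35.0 kcal/mol, 0.0 kcal/mol from the 35.0 kcal/mol at B3LYP-D3(BJ)/def2-TZVP: within that allowance.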